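`C[C:4](=[CH2:2])[CH-:6][N+:1]#[C:9]c1ccccc1`

One bond has to be made here, C9-C2, and you can read that straight off the drawing: `C[C:4](=[CH2:2])[CH-:6][N+:1]#[C:9]c1ccccc1>>C[C:4]1=[CH:6][N:1]=[C:9](c2ccccc2)[CH2:2]1`. No bond has to break outright. As drawn, from left to right, this step is a 1,5-electrocyclisation of a C-vinyl nitrile ylide.

Now go through the drawing atom by atom. C9 carries the phenyl ring and a triple bond to N1, and N1 bears the formal plus charge. C6 bears the formal minus charge and stands between N1 and C4. C4 carries a methyl group and a double bond to the methylene end, C2. What else must change? C9-N1 goes from triple to double as drawn. C4-C2 drops to a single bond, and C6-C4 rises to a double bond, all in the same step. C6-N1 is drawn single on both sides. The product holds a five-membered ring.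

So what do you need to ask? How far apart are the two closing atoms at the transition state, and how far has each bond changed there? The optimised structures have C9-C2 measuring 2.45 Å at the transition state and C9-C2 measuring 1.52 Å at the product end of the path.

To put that in terms of bonding, you need one convention: bond orders are Wiberg bond orders in the IAO basis and charges are IAO charges, at B3LYP-D3(BJ)/def2-SVP. In the calculation, C9-C2 has covered 25% of the way to its product bond order at the transition state, with a C9-C2 bond order of 0.31. And the bonds around the forming ring? At the transition state you find a C6-C4 bond order of 1.30, a C4-C2 bond order of 1.55 and a C6-N1 bond order of 1.41. The bond to the phenyl-bearing carbon's nitrogen neighbour comes next, with a C9-N1 bond order of 1.86.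

What about the charges on the two atoms being joined? At the start you have C9 with a charge of -0.06 e at the reactant end of the path and C2 with a charge of -0.33 e. The saddle point then has C9 with a charge of 0.03 e at the transition state and C2 with a charge of -0.34 e.

Where on the path are you, then? The saddle point is early. Is there any intermediate stop along the way? The path has a single stage.

How high is the climb? For the energies, read every energy as electronic energy at ωB97M-V/def2-TZVP on geometries from B3LYP-D3(BJ)/def2-SVP in the gas phase unless the sentence names something else, and every barrier as measured from the minimum at the reactant end of the path. The calculation gives a barrier of 9.5 kcal/mol at ωB97M-V/def2-TZVP//B3LYP-D3(BJ)/def2-SVP in the gas phase, in electronic energy, above the minimum at the reactant end of the path. Does a surrounding continuum change that? The barrier, counted from the reactant at its lowest located minimum, moves by 0.1 kcal/mol, which counts as about the same, on the way from the gas phase into the SMD (solvation model based on density) continuum model of acetonitrile, at B3LYP-D3(BJ)/def2-SVP, in electronic energy. And where does the step end? It ends with a -51.2 kcal/mol reaction energy at ωB97M-V/def2-TZVP//B3LYP-D3(BJ)/def2-SVP in the gas phase, in electronic energy, between the minima at the two ends of the path.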